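A forecaster of this step could see the structures and the bonds that change, but no computed energy or length. The reaction as drawn is `CC(C)(C)O[C@@](Oc1ccccc1)([N@H+:7]1[C@@H]2C[C@H]1CN(c1ccc(Cl)nc1)C2)[O-:1].c1[nH:5][c:3](ccc1)=[O:9]>>CC(C)(C)O[C@@]([OH:1])(Oc1ccccc1)[N:7]1[C@@H]2CN(C[C@H]1C2)c1cnc(Cl)cc1.[n:5]1cccc[c:3]1[OH:9]`. The drawing shows a proton relay by way of 2-pyridone that turns a zwitterionic tetrahedral adduct into the neutral form. In the substrate, one central carbon bears O1, with a negative charge, and N7, with a positive charge and H7. The same carbon also bears a tert-butoxy group and a phenoxy group. N7 belongs to a bridged bicyclic amine, whose other nitrogen carries a chloropyridyl group. In the pyridone, N5 carries H5, and C3 carries O9. O1-H5 and H7-O9 form, and N7-H7 and N5-H5 break, while O9-C3 drops to a single bond.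

The forecaster reasoned that separated charges should be poorly supported in the gas phase. It judged that O1 should be a very strong base. It thought that the two oxygen substituents on the central carbon should temper that basicity only somewhat. The forecaster reasoned that N7 should be a strong acid because its carbon carries three electronegative groups. It concluded that neutralising the charges should release a great deal of energy. So much released energy should give a shallow transition state. The forecaster reasoned that O1 pulling H5 from N5 should be the strongest driving force. It expected H5 to be shifted toward O1 at the saddle point and shared between the two atoms. H7 was expected to have moved less, with N7-H7 only moderately stretched.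

The source of the geometries and energies is a neural network potential named OrbMol v2. The zero is the minimum on the reactant side, with gas-phase electronic energy; in that minimum the molecules form a single complex. For the energy balance of the step, the computation yields a reaction energy of -2.0 kcal/mol from one end of the path to the other, with the products together as one complex. At this level and from this zero, the step releases less energy than the forecaster expected. The climb to the saddle point comes out as a barrier of 5.3 kcal/mol. The blind guess of 2.5 kcal/mol for the barrier lies 2.8 kcal/mol under the calculated value. The start is one located arrangement of the partners, in one conformer, which need not be the lowest.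

Next come the protons. H5 sits on N5 in the pyridone, with N5-H5 of length 1.05 Å at the reactant end of the path. On the O1 side stands O1-H5 at 1.15 Å in the transition state. The forecast of 1.20 Å for O1-H5 is 0.05 Å longer than the calculated value. The N5 side shows N5-H5 at 1.35 Å in the transition state. In the product, the former H5 is bonded to O1, with O1-H5 measuring 1.00 Å at the path's end. The Wiberg bond orders come from GFN2-xTB. H5 sits between O1 and N5, with a bond order of 0.51 for O1-H5 at the saddle and a bond order of 0.36 for N5-H5. The link from O9 to C3 comes out at a bond order of 1.37 for O9-C3.

The second proton, H7, is bonded to O9 in the product, with H7-O9 of length 1.00 Å at the path's product end. The distance across to O9 appears as H7-O9 at 1.42 Å at the saddle point, with a bond order of 0.25 for H7-O9. O1-H5 at the saddle, 1.15 Å, is shorter than H7-O9, 1.42 Å. H7 sits on N7 in the substrate, with an N7-H7 separation of 1.05 Å at the reactant end. This bond also appears with a bond order of 0.63 for N7-H7 in the transition structure and N7-H7 at 1.13 Å at the transition state. The forecast of 1.12 Å for N7-H7 is 0.01 Å shorter than the calculated value. The potential stands in for ωB97M-V with def2-TZVPD. The energy of the saddle point was lowered by three tenths of a kcal/mol, to agree with DFT on like steps. Electronic energies include no zero-point energy, and a hydrogen moves in this step.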